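`COC(=O)[N-:7][N+:1](C)=[CH2:8].Br[C:3]#[CH:5]>>COC(=O)[N:7]1[N:1](C)[CH2:8][CH:5]=[C:3]1Br`

`C[N+:1](=[CH2:8])[N-:7]C(=O)C(F)(F)F.Br[C:3]#[CH:5]>>C[N:1]1[CH2:8][CH:5]=[C:3](Br)[N:7]1C(=O)C(F)(F)F`

The two reactions shown share their class: either one, taken from left to right as drawn, is a 1,3-dipolar cycloaddition of an azomethine imine to an alkyne.

Both reactions start from the same alkyne, bromoacetylene, with bromine on C3 and hydrogen on C5, and both use the same azomethine imine core: N1 carries a methyl group and a positive formal charge and is double-bonded to the methylene carbon C8, while its neighbour N7 carries a negative formal charge and a carbonyl group. These two separate molecules make up the left-hand side of the methoxy member and of the trifluoromethyl member. The right-hand side of each is one molecule, a five-membered ring of N7, N1, C8, C5 and C3 with no formal charges left. The ring has two bonds that the left-hand side lacks: C8-C5 forms and N7-C3 forms. Gone are the double bond between C8 and N1, as C8-N1 drops to a single bond, and the triple bond between C5 and C3, as C5-C3 drops to a double bond. The one group that changes is attached to the carbonyl carbon on N7: a methoxy group in the methoxy member, a trifluoromethyl group in the trifluoromethyl member. On both sides the carbonyl carbon stands between that group and N7, so the group sits further off from the atoms whose bonds change.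

The reaction energies compared come from the single level B3LYP-D3(BJ)/def2-SVP, for the gas phase; lower means more negative or less positive, and a lower member is named only where the two differ by more than 1.0 kcal/mol; the structures of reactants and products were optimised once, at B3LYP-D3(BJ)/def2-SVP, and their harmonic frequencies come from that level too; a reaction energy is, for both members, the difference between the separate, relaxed molecules of the two sides, left-hand side subtracted from right-hand side; the conditions behind a free energy are an ideal gas at 1 atm for each molecule, and 298.15 K; both reactions join two molecules into one; the entropy lost with the free motion of two molecules enters only the free energy, with a plus sign. For the reaction energy in electronic energy the calculation returns -65.0 kcal/mol for the methoxy member and -61.9 kcal/mol for the trifluoromethyl member: the methoxy member is lower in reaction energy by 3.1 kcal/mol. The methoxy member's reaction energy in free energy amounts to -49.4 kcal/mol, the trifluoromethyl member's to -44.9 kcal/mol: a difference of 4.5 kcal/mol, and the methoxy member lies lower. Subtracting the methoxy member's reaction energy from the trifluoromethyl member's gives the energy of a formal exchange: the trifluoromethyl member's reaction forwards, the methoxy member's backwards. Between electronic energy and free energy the shifts in reaction energy are +15.6 kcal/mol for the methoxy member, +17.0 kcal/mol for the trifluoromethyl member; the difference between the two changes by 1.4 kcal/mol, from +3.1 kcal/mol to +4.5 kcal/mol. Within the class (79 counted pairs from 92 reactions), signs aside, the median is 17.6 kcal/mol for a reaction energy's shift and 0.7 kcal/mol for a difference's change, and 1.1 kcal/mol bounds the change in eight pairs out of ten; for the 55 pairs that can be ranked in electronic energy, the ranking in free energy is the same in 54, reversed in none and too close to call in 1; this pair is part of that count. If a further pair from the class is to be judged, the difference in electronic energy is kept as the estimate in free energy, with 1.1 kcal/mol either way covering eight cases out of ten; the ranking is kept in 54 of 55 ranked pairs; for a single reaction energy the median shift is 17.6 kcal/mol, two times the difference's 0.7 kcal/mol or more; the counts compare one setting with the other and give no verdict on the harmonic treatment. This pair: a change of 1.4 kcal/mol in the difference, outside the 1.1 kcal/mol that covers eight pairs in ten; in electronic energy as in free energy, the lower reaction energy belongs to the methoxy member.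

How often such an estimate holds was counted on some computed cases of the class; for further cases it may hold less often.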